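The forecaster reasoned that a single concerted shift should carry `CO[C@@H:4]([CH:7]=[CH2:5])[CH2:1][C:3](c1ccccc1)=[CH2:2]` into `CO/[CH:4]=[CH:7]/[CH2:5][CH2:2][C:3](c1ccccc1)=[CH2:1]`. As drawn, from left to right, this step is a Cope rearrangement. In the drawn reactant C4 carries the methoxy group and is bonded to C7 and C1, while C3 carries the phenyl group. The bond C4-C1 breaks and a new bond C5-C2 forms. C7-C4 and C1-C3 each rise to a double bond, while C5-C7 and C3-C2 each drop to a single bond. The reacting atoms form a ring of six atoms, and its shape at the transition state is a boat.

The forecaster reasoned that both substituents should lower the barrier. It reasoned that a lone pair of the methoxy oxygen should stabilise partial radical or cationic character on C4 as that carbon loses a bond. The forecaster expected the conjugated enol ether of the product to add a thermodynamic drive. That oxygen should also push the breaking bond C4-C1 to stretch at the transition state. The forecaster thought that the phenyl group on C3 should stabilise a transition state with more diradical-like character and favour a tighter geometry with a relatively short C5-C2. Both effects were expected to bring the barrier under that of the unsubstituted parent. The boat should still pay a penalty from eclipsing of the two allyl fragments and from poorer orbital overlap. For the geometry the forecaster expected the breaking bond C4-C1 to come out shorter than the forming bond C5-C2 at a central transition state.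

The energies enter here. Unless something else is named, an energy here is an electronic energy at ωB97M-V/def2-TZVP on geometries from B3LYP-D3(BJ)/def2-SVP in the gas phase, and a barrier is counted from the reactant at its lowest located minimum. For the two sides of the step the calculation gives a reaction energy of -3.1 kcal/mol in electronic energy between the separate, relaxed molecules of the two sides at ωB97M-V/def2-TZVP//B3LYP-D3(BJ)/def2-SVP in the gas phase. The climb to the saddle point comes next: on the geometries optimised at B3LYP-D3(BJ)/def2-SVP, the saddle point's and those of the minima on both sides, the barrier in electronic energy above the reactant at its lowest located minimum in the gas phase comes to 35.1 kcal/mol at B3LYP-D3(BJ)/def2-SVP, 35.2 kcal/mol at B3LYP-D3(BJ)/def2-TZVP, 40.5 kcal/mol at M06-2X/def2-TZVP, 42.7 kcal/mol at ωB97X-D/def2-TZVP and 43.4 kcal/mol at ωB97M-V/def2-TZVP. The blind forecast of 33.0 kcal/mol for the barrier in electronic energy above the reactant at its lowest located minimum at ωB97M-V/def2-TZVP//B3LYP-D3(BJ)/def2-SVP in the gas phase lies 10.4 kcal/mol under the calculated value.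

The geometry of the saddle point is the next question. The path opens with C4-C1 measuring 1.54 Å at the reactant end of the path, and the optimised saddle point has C4-C1 measuring 2.19 Å at the transition state. The forecast of 2.05 Å for C4-C1 is 0.14 Å shorter than the calculated value and counts as a hit. The new bond ends as C5-C2 measuring 1.55 Å at the product end of the path, and the saddle point has C5-C2 measuring 2.29 Å at the transition state. The forecast of 2.35 Å for C5-C2 is 0.06 Å longer than the calculated value and counts as a hit. C4-C1 at the transition state, 2.19 Å, is shorter than C5-C2, 2.29 Å.

Bond orders then describe the same structure. The charges are IAO charges and the bond orders are of Wiberg's kind, in the IAO basis, at B3LYP-D3(BJ)/def2-SVP. The saddle point has a bond order of 0.40 for C4-C1 at the transition state and a bond order of 0.35 for C5-C2. For the two bonds that end up double, it has a bond order of 1.34 for C7-C4 and a bond order of 1.39 for C1-C3. For the two that end up single, it has a bond order of 1.53 for C5-C7 and a bond order of 1.46 for C3-C2. C4-C1 stands at 59% of its change in bond order, and C5-C2 stands at 36% of its change in bond order. At the transition state, C5-C2 is less advanced than C4-C1. The two forming and breaking bonds have made 47% of their change in bond order on average at the transition state, with a synchronicity of 0.75 at the transition state. The path runs in one stage. The blind forecast that the transition state would be central holds: the saddle point is central.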